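The forecaster thought at once of a shift of the whole imine-bearing carbon from a carbon neighbour to a nitrogen neighbour. The structures themselves show what that means. The reactant is `[H]/N=[C:4](/C)[CH:5](C)/[C:6](O)=[N:2]/C`, the product `[H]/N=[C:4](/C)[N:2](C)/[C:6](O)=[CH:5]\C`. In the reactant C4 carries a methyl group and a doubly bonded nitrogen with one hydrogen, and it is bonded to C5. C5 carries a methyl group and one hydrogen and is bonded to C6. C6 carries a hydroxyl group and is doubly bonded to N2, which has a methyl group of its own. In the product C4 is bonded to N2. Between the two pictures N2-C4 forms and C4-C5 breaks. The drawn double bond of N2-C6 drops to a single bond, and C6-C5 rises to a double bond. The four reacting atoms C4, C5, C6 and N2 form a ring of four atoms at the saddle point.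

The forecaster reasoned that a shift through four centres should be costly. It reasoned that the trigonal migrating carbon should ease the shift, and that the lone pair on N2 should attack C4 readily. The forecaster argued that the hydroxyl group would support positive character at C6, and, mistakenly, that the methyl group on C5, which is in fact a weak electron donor, would support some negative character there. The forecaster concluded that the tight ring and some loss of conjugation would nonetheless keep the barrier high. The forecaster judged the two sides to be close in stability, so it expected a central transition state. The forecaster pictured both changing bonds as stretched to about the same degree, and it expected the nitrogen-carbon contact to be the slightly shorter one because such bonds should be shorter than carbon-carbon bonds.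

Now the geometry of the saddle point. The calculation gives 1.60 Å for N2-C4 and 1.95 Å for C4-C5 at the transition state. For what follows, by bond order is meant the Wiberg bond order in the IAO basis, by charge the IAO charge, at B3LYP-D3(BJ)/def2-SVP on the data set's geometries. The calculation gives a bond order of 0.72 for N2-C4 at the transition state and a bond order of 0.51 for C4-C5. The two bonds inside the three-atom bridge show a bond order of 1.12 for C6-C5 and a bond order of 1.51 for N2-C6. On how far each has come: N2-C4 stands at 67% of its change in bond order, and C4-C5 stands at 48% of its change in bond order. At the transition state, N2-C4 is further along than C4-C5. In the mean, the two forming and breaking bonds have made 57% of their change in bond order on average at the transition state. The charges at the ring atoms come out as C4 with a charge of 0.26 e, C5 with a charge of -0.28 e and N2 with a charge of -0.16 e.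

The question of height remains. For the energies, the level is B3LYP-D3/TZVP in the gas phase and the energies are given in electronic energy, unless something else is named; a barrier is counted from the reactant as the data set optimised it on its own. The energies are the RGD1 data set's own, at B3LYP-D3/TZVP; the set assigned the saddle point to this reaction with a trained classifier and reports no path followed from it at a DFT level; bond orders and charges are ours, at B3LYP-D3(BJ)/def2-SVP on the data set's geometries. The calculation gives a barrier in electronic energy at B3LYP-D3/TZVP in the gas phase (above the reactant as the data set optimised it on its own) that comes to 63.1 kcal/mol. For the two sides against each other it gives a reaction energy of 10.9 kcal/mol in electronic energy at B3LYP-D3/TZVP in the gas phase (between the molecules of the two sides, each as the data set optimised it on its own). At this level the calculation makes the reaction more uphill than the guess of two sides close in stability implied. For the way back it gives a reverse barrier in electronic energy at B3LYP-D3/TZVP in the gas phase (above the product as the data set optimised it on its own) that comes to 52.1 kcal/mol.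

The verdicts come item by item. On the forming bond: the blind forecast of 2.02 Å for N2-C4 at the transition state came out 0.42 Å too long. On the breaking bond: the forecast of 2.12 Å for C4-C5 came out 0.17 Å too long. On the position of the saddle point: the blind forecast that the transition state would be central holds: this is a central transition state. On the barrier: the blind forecast of 42.0 kcal/mol for the barrier in electronic energy at B3LYP-D3/TZVP in the gas phase (above the reactant as the data set optimised it on its own) came out 21.1 kcal/mol too low.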